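`C[C:7](/[CH:8]=[N:2]\N)=[C:1](\C)N`

C1-C8, C7-N2, C1-C7 and C8-N2 are the bonds at stake in `C[C:7](/[CH:8]=[N:2]\N)=[C:1](\C)N>>C[C@@:7]12[N:2](N)[C@@H:8]1[C@:1]2(C)N`: what does each of them do, how high is the barrier of this step, where does it stand among the steps of its class, and what does that say for a next step? In this step, as in every member of its class, a carbon-carbon bond forms, a carbon-nitrogen bond forms, a carbon-carbon double bond becomes a single bond and a carbon-nitrogen double bond becomes a single bond; the members are steps that start from one molecule, all from a public data set and recomputed here. Of a structure only the changing bonds, and which of them have an atom in common, decide on membership; 9 non-hydrogen atoms is the largest member's size.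

The reactant is an open-chain molecule with two double bonds, and its four reacting atoms lie in a row. C1 is double-bonded to C7, C7 is singly bonded to C8, and C8 is double-bonded to N2. C1 carries a methyl group and an amino group, C7 carries a methyl group, C8 carries one hydrogen, and N2 carries an amino group. C1-C8 forms and joins one end of the row to the inner atom beyond its neighbour. C7-N2 forms and does the same from the other end. C1-C7 drops to a single bond, and C8-N2 drops to a single bond. At the saddle point the reacting atoms C1, C7, N2 and C8 form a ring of four atoms. The product is bicyclic, with two three-membered rings that have C7 and C8 in common: C1 closes the all-carbon ring, and N2 closes the ring that holds nitrogen. C7 and C8 are now each bonded to both C1 and N2, and N2 bears its amino group and two carbon atoms.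

Gas phase, electronic energies, barriers from the minimum at the reactant end of the path; the geometries come from B3LYP-D3(BJ)/def2-SVP. 90.3 kcal/mol at B3LYP/def2-SVP, 90.5 kcal/mol at B3LYP-D3(BJ)/def2-SVP: this step's barrier moves by +0.2 kcal/mol between the two. Its class, 91 steps computed alike, has a median of -0.4 kcal/mol for that change, with eight of ten from -1.6 kcal/mol to +0.5 kcal/mol: this step lies inside that span. A small median move, -0.4 kcal/mol: the allowance is what to mind; what carries over to a next step computed alike is the barrier at B3LYP/def2-SVP plus the class's median, with an allowance of 1.2 kcal/mol, as an estimate of the barrier at B3LYP-D3(BJ)/def2-SVP: in the class itself that held for eight of ten or more of the steps. With nothing added this step's barriers at B3LYP/def2-SVP and at B3LYP-D3(BJ)/def2-SVP lie 0.2 kcal/mol apart; with the median added the sum reads 89.9 kcal/mol and misses by 0.6 kcal/mol: within the allowance; here the barrier at B3LYP/def2-SVP taken as it is lies nearer than the sum. This step is one of the 91 steps counted.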